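In `C[C:1](C)=[CH:8]N.N[CH:6]=[O:5]>>C[C:1]1(C)[C@H:6](N)[O:5][C@H:8]1N`, the alkene carbon C1 bears two methyl groups, the other alkene carbon C8 bears an amino group and one hydrogen, and the carbonyl carbon C6 of formamide bears an amino group and one hydrogen, with O5 as its oxygen. The bonds that change in this step: a carbon-carbon bond forms, a carbon-oxygen bond forms, a carbon-carbon double bond becomes a single bond and a carbon-oxygen double bond becomes a single bond; the members of its class, steps that start from two molecules, drawn from a public data set and recomputed here, share this pattern. The class takes in which changing bonds share an atom and leaves out all else in a structure; in size the members go up to 10 non-hydrogen atoms. The alkene molecule is an enamine, and formamide is an amide. Each molecule brings one double bond to the step: C1-C8 in the enamine and C6-O5 in formamide. The carbon with the two methyl groups, C1, bonds to the carbonyl carbon C6, and the amino-bearing alkene carbon C8 bonds to the carbonyl oxygen O5. C1-C6 and C8-O5 are the two new bonds, C1-C8 drops to a single bond, and C6-O5 drops to a single bond. The product is an oxetane, a four-membered ring with one oxygen. Its C1 is a quaternary ring carbon, O5 is an ether oxygen between C6 and C8, and C6 and C8 are both ring carbons that carry nitrogen and oxygen on the same atom, each drawn with a defined configuration. Both barriers are electronic energies in the gas phase, counted from the separated molecules, on geometries from B3LYP-D3(BJ)/def2-SVP. The barrier of this step: 41.4 kcal/mol at B3LYP-D3(BJ)/def2-SVP; 42.0 kcal/mol at ωB97M-V/def2-TZVP; the move, +0.6 kcal/mol. Over 193 steps of the class, computed alike, that change has a median of +1.0 kcal/mol; its middle eight tenths run from -0.5 kcal/mol to +3.1 kcal/mol: this step lies inside that span. The class moves by +1.0 kcal/mol in the median, by less than its allowance; on a single step the median may help or not; what carries over to a next step computed alike is the barrier at B3LYP-D3(BJ)/def2-SVP plus the class's median, with an allowance of 2.1 kcal/mol, as an estimate of the barrier at ωB97M-V/def2-TZVP: in the class itself that held for eight of ten or more of the steps. With nothing added this step's barriers at B3LYP-D3(BJ)/def2-SVP and at ωB97M-V/def2-TZVP lie 0.6 kcal/mol apart; once the median is added the distance is 0.4 kcal/mol (the sum: 42.4 kcal/mol): within the allowance. This step is one of the 193 steps counted.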